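On seeing the structures, the forecaster thought of a hydrogen shift between two neighbouring atoms. What has to be known before any number can be asked for? Only what the drawings give. The reactant `O[C@H]1CO[CH:7]=[N:8]C1` is a six-membered ring in which C7 carries H7, is doubly bonded to N8 and is singly bonded to the ring oxygen. In the product `O[C@H]1C[O+]=[C-:7][NH:8]C1` the hydrogen stands on nitrogen, and C7 is drawn with a negative formal charge beside a positively charged oxygen. Between the two pictures C7-H7 breaks and N8-H7 forms. The three reacting atoms make a ring of three atoms at the transition state.

How high should the barrier be? The forecaster reasoned that the product, with its carbon bonded to only two neighbours, should lie well above an ordinary closed-shell reactant. It reasoned that a shift through so tight a three-centre arrangement should be costly in itself. The forecaster assumed that the way back would be easy, so that the forward barrier should be about the reverse barrier set on top of the energy of reaction. In the forecaster's view the ring oxygen would trim the barrier somewhat.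

Where should the saddle point lie, and how long should the two bonds to hydrogen be there? The forecaster expected a transition state that resembles the product, a late one. It expected C7-H7 to be considerably stretched and N8-H7 to be substantially formed. Both distances were expected to be close to one another.

What kind of numbers can be held against this?

The saddle point and the energies at ωB97X-D3/def2-TZVP are those of the data set of Grambow, Pattanaik and Green: electronic energies in the gas phase, each side as the set optimised it. The set checked that the motion of the imaginary mode fits the bonds that change and reports no path followed down from the saddle point. Bond orders (Wiberg, IAO basis) and IAO charges are ours, at B3LYP-D3(BJ)/def2-SVP on the set's geometries, as is any energy named at that level.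

The geometry comes before the energies. For reference, the calculation gives a C7-H7 distance of 1.09 Å in the reactant and an N8-H7 distance of 1.00 Å in the product. At the saddle point the calculation gives N8-H7 at 1.27 Å and C7-H7 at 1.27 Å at the transition state. Does the motion there belong to the hydrogen? The calculation gives a single imaginary frequency of 1811i cm-1.

Distances alone say nothing on how much bonding is left, and the bond orders speak to that. The calculation gives a C7-H7 bond order of 0.50 at the transition state and an N8-H7 bond order of 0.37. On how much of its change each has made: C7-H7 has made 46% of its change in bond order, and N8-H7 has made 41% of its change in bond order. As an average, the two forming and breaking bonds have made 43% of their change in bond order on average. For the bond between carbon and nitrogen the calculation gives a C7-N8 bond order of 1.67.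

Where does the charge sit? On carbon the calculation gives a charge of 0.19 e on C7 in the reactant and a charge of 0.01 e on C7 at the transition state. On the hydrogen it gives a charge of 0.15 e on H7 in the reactant and a charge of 0.30 e on H7 at the transition state. On nitrogen it gives a charge of -0.35 e on N8 in the reactant and a charge of -0.34 e on N8 at the transition state.

Now the energies. The calculation gives a 75.3 kcal/mol barrier above the reactant. For the two sides set against each other it gives a reaction energy that comes to 28.1 kcal/mol. For the back reaction it gives a reverse barrier above the product that comes to 47.2 kcal/mol. At this level the way back is harder than the forecaster assumed.

What became of each item? On the barrier: the blind forecast of 76.0 kcal/mol for the barrier was 0.7 kcal/mol too high, which counts as a hit. On the forming bond: the blind forecast of 1.31 Å for N8-H7 at the transition state was 0.04 Å too long, which counts as a hit. On the breaking bond: the forecast of 1.33 Å for C7-H7 was 0.06 Å too long, which counts as a hit. On the position of the saddle point: the blind forecast that the transition state would be late does not hold: the saddle point is central.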